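What does the barrier come to for this loss of furan in two kinds of calculation, and what allowance do I make on a next step of the same class?

Start with the groups at the reacting atoms, in the step as drawn: `COC(=O)[C:9]1=[C:3](c2ccc(Br)cc2)[C@H:6]2O[C@@H:2]1[CH:4]=[CH:7]2>>COC(=O)[C:9]#[C:3]c1ccc(Br)cc1.o1[cH:6][cH:7][cH:4][cH:2]1`. The step drawn here, read from left to right, is a retro-Diels-Alder loss of an alkyne from a 7-oxanorbornadiene to a furan.

Take the reactant on the left, atom by atom. C9 carries the methyl ester group through its carbonyl carbon, and C3 carries a phenyl ring with bromine in the para position. These two carbons are joined by a double bond, and neither bears a hydrogen. Beside them stand the two bridgehead carbons: C2 is bonded to C9, and C6 is bonded to C3. Each bridgehead bears one hydrogen and is bonded to the ring oxygen, which links C2 and C6. The remaining link between the bridgeheads is the unit of C4 and C7, joined by a double bond, each with one hydrogen. The skeleton holds two five-membered rings that share the ring oxygen.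

Now the change. Two bonds break, C6-C3 and C2-C9, and these are the only links between the unit of C9 and C3 and the rest of the skeleton, so the reactant comes apart into two molecules. One is an alkyne: C9-C3 rises to a triple bond, with the ester group on C9 and the para-bromophenyl ring on C3. The other is furan, a five-membered ring in which C6-C7 and C4-C2 each rise to a double bond and C7-C4 drops to a single bond; C2 and C6 keep their hydrogens and stay bonded to the ring oxygen.

Electronic energies in the gas phase, barriers from the reactant at its lowest located minimum; both levels on geometries from B3LYP-D3(BJ)/def2-SVP. Between B3LYP-D3(BJ)/def2-SVP and B3LYP-D3(BJ)/def2-TZVP this step's barrier moves by -1.7 kcal/mol: from 35.6 kcal/mol to 33.9 kcal/mol. Over 153 steps of the class, computed alike, that change has a median of -1.6 kcal/mol; its middle eight tenths run from -2.4 kcal/mol to -1.2 kcal/mol: this step lies inside that span. A next step of this class computed alike: its barrier at B3LYP-D3(BJ)/def2-SVP plus the class's median, give or take 0.8 kcal/mol, is what to expect at B3LYP-D3(BJ)/def2-TZVP: it held in eight of ten or more of these steps. Held against this step: the sum, 34.0 kcal/mol, lies 0.1 kcal/mol from the barrier at B3LYP-D3(BJ)/def2-TZVP, 33.9 kcal/mol: inside the allowance. This step's barrier is better taken from ωB97M-V/def2-TZVP, which on the same geometries gives 41.4 kcal/mol.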